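The drawn structures come first. The diene `[CH2:1]=[CH:2][CH:9]=[CH2:7]` carries only hydrogen on its four carbon atoms, with the methylene ends C1 and C7 outside and C2 and C9 inside. Its partner `O=C1CC[CH:6]=[C:4]1Br` is a five-membered ring that holds a ketone. C4 bears the bromine atom and stands next to the carbonyl carbon. C6 bears one hydrogen atom and is joined to a methylene group of the ring.

Which bonds have to change on the way to `O=C1CC[C@@H:6]2[CH2:1][CH:2]=[CH:9][CH2:7][C@:4]12Br`? C1-C6 forms and C7-C4 forms. C1-C2, C9-C7 and C6-C4 each drop to a single bond, and C2-C9 rises to a double bond. The product is bicyclic: a new carbocycle shares the C6-C4 edge with the old one, and C4 keeps its bromine atom at the ring junction.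

What shape does the saddle point have? In the optimised structure the reacting atoms form a ring of six atoms, and the approach is endo. This saddle point and the minima on both sides were optimised at B3LYP-D3(BJ)/def2-SVP in the gas phase; each of the other levels is a single point on those structures.

How is an energy counted from this point on? The convention is this: unless something else is named, an energy here is an electronic energy at B3LYP-D3(BJ)/def2-SVP in the gas phase, and a barrier is counted from the separated molecules.

What does the barrier become when the level alone is exchanged? Take the related level: set against B3LYP-D3(BJ)/def2-SVP, B3LYP/6-31G(d)//B3LYP-D3(BJ)/def2-SVP raises the barrier, counted from the separated molecules, by 11.5 kcal/mol, both in electronic energy in the gas phase.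

And with the remaining level? The computed answer is that, set against B3LYP-D3(BJ)/def2-SVP, M06-2X/6-31G(d)//B3LYP-D3(BJ)/def2-SVP raises the barrier, counted from the separated molecules, by 2.5 kcal/mol, both in electronic energy in the gas phase.

How high, then, are the barriers themselves? At the level of the optimisation the calculation gives a barrier of 12.7 kcal/mol in electronic energy above the separated molecules at B3LYP-D3(BJ)/def2-SVP in the gas phase. The second level yields a barrier of 24.2 kcal/mol in electronic energy above the separated molecules at B3LYP/6-31G(d)//B3LYP-D3(BJ)/def2-SVP in the gas phase. The third level leaves a barrier of 15.1 kcal/mol in electronic energy above the separated molecules at M06-2X/6-31G(d)//B3LYP-D3(BJ)/def2-SVP in the gas phase.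

How do the two sides of the step compare in energy? The optimisation's own level puts down a reaction energy of -43.9 kcal/mol in electronic energy between the separate, relaxed molecules of the two sides at B3LYP-D3(BJ)/def2-SVP in the gas phase. Next stands a reaction energy of -32.4 kcal/mol in electronic energy between the separate, relaxed molecules of the two sides at B3LYP/6-31G(d)//B3LYP-D3(BJ)/def2-SVP in the gas phase. The series closes with a reaction energy of -48.5 kcal/mol in electronic energy between the separate, relaxed molecules of the two sides at M06-2X/6-31G(d)//B3LYP-D3(BJ)/def2-SVP in the gas phase.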